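Which bonds have to be made and broken on the way from left to right in `O=C/[C:4]([CH:5]=[CH2:6])=[CH:3]/[CH:2]=[C:9]=O>>O=C[C:4]1=[CH:5][CH2:6][C:9](=O)[CH:2]=[CH:3]1`, and what barrier does the calculation give for this step? The step drawn here, read from left to right, is a six-electron ring closure of a dienylketene to a cyclohexa-2,4-dienone.

One bond has to be made, C9-C6, and it joins the ketene carbon that bears the oxygen to the methylene end of the vinyl arm. The five other bonds that change keep both their atoms and change their order alone, so nothing has to be broken outright. In the reactant, C9 is doubly bonded to its oxygen and to C2. C2 bears one hydrogen and is singly bonded to C3, which bears one hydrogen and is doubly bonded to C4. C4 carries the formyl group and is singly bonded to C5, and C5, with one hydrogen, is doubly bonded to C6, with two. As drawn, the double bond C3-C4 has C2 and C5 on the same side and the formyl group on the side opposite C2. The six carbons C9, C2, C3, C4, C5 and C6 thus form an open chain with C9 and C6 at its ends. Every one of them keeps its hydrogens in this step. C9-C2, C3-C4 and C5-C6 each drop to a single bond, while C2-C3 and C4-C5 each rise to a double bond. The product holds a new six-membered ring, closed by C9-C6, in which C9 is a ketone carbon, C6 a ring methylene, and C4 a ring carbon bearing the formyl group.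

Electronic energies in the gas phase, barriers from the minimum at the reactant end of the path; both levels on geometries from B3LYP-D3(BJ)/def2-SVP. This step's barrier is 5.6 kcal/mol at B3LYP-D3(BJ)/def2-SVP and 8.9 kcal/mol at ωB97M-V/def2-TZVP: it moves by +3.3 kcal/mol. The class's own record, 44 steps computed alike: a median move of +3.8 kcal/mol, eight of ten from +3.3 kcal/mol to +3.9 kcal/mol: this step lies at the lower edge of that span. The barrier at B3LYP-D3(BJ)/def2-SVP with the class's median added came within 0.5 kcal/mol of the barrier at ωB97M-V/def2-TZVP in eight of ten or more of these steps: allow for as much on a next step of the class. For this step the sum is 9.4 kcal/mol and the barrier at ωB97M-V/def2-TZVP 8.9 kcal/mol: 0.5 kcal/mol apart, within the allowance.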